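The forecaster reasoned that a thermal union of two double bonds into a four-membered ring should be electronically disfavoured. It reasoned that the saddle point would have to leave a symmetric arrangement and would carry separated charge, so that the climb should be a high one. The forecaster thought the amino group on the carbonyl carbon would weaken that carbon as an electrophile, which should add to the climb.

The structures themselves are quickly read. The reactants are propene, `C[CH:6]=[CH2:2]`, and acetamide, `C[C:3](N)=[O:8]`. The product `C[C:3]1(N)[O:8][CH:6](C)[CH2:2]1` is a ring of four atoms, C3, O8, C6 and C2. In it C3 holds a methyl group and the amino group, C6 holds a methyl group, and C2 is a methylene member. Two new bonds are needed: C3-C2 forms, and O8-C6 forms. The alkene bond C6-C2 drops to a single bond, and the carbonyl bond C3-O8 drops to a single bond. At the saddle point the four reacting atoms already make up a ring of four.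

On the two new bonds the forecaster argued from the substituents. It reasoned that C3 would reach for the terminal carbon C2, since positive charge would then develop on C6, where a methyl group could support it. The forecaster pictured O8 closing onto C6 with that bond expected to be the less developed and the longer of the two. The forecaster assumed that the ring and the lost amide conjugation would leave the reaction with a weak driving force. It reasoned that a high climb with such a driving force should put the transition state in a central position, with both new bonds partly made.

The geometry comes next. The calculation gives C3-C2 at 2.08 Å and O8-C6 at 1.91 Å at the transition state. A word on definitions is due here: charges are IAO charges and bond orders are Wiberg bond orders in the IAO basis, at B3LYP-D3(BJ)/def2-SVP on the data set's geometries. The calculation gives C3-C2 with a bond order of 0.38 at the transition state and O8-C6 with a bond order of 0.39. For the alkene bond and the carbonyl bond the calculation gives C6-C2 with a bond order of 1.25 and C3-O8 with a bond order of 1.15. On how far each new bond has come: C3-C2 stands at 40% of its change in bond order, and O8-C6 stands at 42% of its change in bond order. The same picture is condensed by the calculation into a synchronicity of 0.98 at the transition state. The charges of the carbon-carbon contact are given as C3 with a charge of 0.47 e at the transition state and C2 with a charge of -0.50 e. Those of the carbon-oxygen contact are given as O8 with a charge of -0.60 e and C6 with a charge of 0.11 e.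

The question of height remains, and it needs a convention: barriers are counted from the separate reactants, each as the data set optimised it on its own; unless something else is named they are given in electronic energy, in the gas phase, at B3LYP-D3/TZVP. The energies are the RGD1 data set's own, at B3LYP-D3/TZVP; the set assigned the saddle point to this reaction with a trained classifier and reports no path followed from it at a DFT level; bond orders and charges are ours, at B3LYP-D3(BJ)/def2-SVP on the data set's geometries. For the forward direction the calculation gives a barrier of 59.4 kcal/mol in electronic energy at B3LYP-D3/TZVP in the gas phase (above the separate reactants, each as the data set optimised it on its own). For the balance of the two sides the calculation gives a reaction energy of 11.4 kcal/mol in electronic energy at B3LYP-D3/TZVP in the gas phase (between the molecules of the two sides, each as the data set optimised it on its own). At this level the reaction is uphill, and so less favourable than the forecaster's guess of a weak driving force. For the back reaction the calculation gives a reverse barrier of 48.1 kcal/mol in electronic energy at B3LYP-D3/TZVP in the gas phase (above the product as the data set optimised it on its own).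

The verdicts can now be taken item by item. On the carbon-carbon contact: the blind forecast of 2.10 Å for C3-C2 at the transition state came out 0.02 Å too long, which counts as a hit. On the carbon-oxygen contact: the forecast of 2.25 Å for O8-C6 came out 0.34 Å too long. On the position of the saddle point: the blind forecast that the transition state would be central holds: the transition state is central. On the height: the blind forecast of 50.0 kcal/mol for the barrier in electronic energy at B3LYP-D3/TZVP in the gas phase (above the separate reactants, each as the data set optimised it on its own) came out 9.4 kcal/mol too low.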